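Look at what sits on the reacting atoms in this reaction: `c1c(F)ccc(c1)/[N:10]=[CH:4]\c1c(cccc1)OCc1nnn(CC)c1.C1C[C@@H]([C:6]([OH:9])=O)[N:11](C1)[C:3]1CCCC[CH:2]=1>>[C:6]([O-:9])(=O)[C@H]1/[N+:11](=[C:3]2/[C@@H:2](CCCC2)[C@@H:4](c2c(OCc3cn(CC)nn3)cccc2)[NH:10]c2ccc(F)cc2)CCC1`. In the substrate, C4 carries one hydrogen and a benzene ring, and it is double-bonded to N10. N10 bears a second benzene ring, the one with the fluorine. The ring on C4 also carries an ether side chain on its neighbouring ring carbon. In the cyclohexanone proline enamine, N11 sits on C3, and C3 is double-bonded to C2, which carries one hydrogen. On the carbon next to N11 stands the carboxylic acid: C6, with O9 and its hydrogen H9.

What must change? C4-C2 forms, N10-H9 forms and H9-O9 breaks. C3-C2 becomes single, N11-C3 becomes double, and C4-N10 turns into a single bond. In the product, N11 carries a positive charge and O9 a negative one. In kind, the step is an addition of a proline enamine to an imine.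

Now your questions. How high is the barrier? Does the number depend on the kind of energy you quote? And from where do you count it?

To put a number on it, fix the convention: barriers start from the separate molecules, in gas-phase electronic energy, unless said otherwise. Energies and structures were obtained with a neural network potential named OrbMol v2. For this saddle point the calculation returns a 5.7 kcal/mol barrier in electronic energy above the isolated molecules. The path was followed from one initial conformer.

Now swap the kind of energy. Treating low modes after Grimme places each vibration's entropy between that of a harmonic oscillator and that of a free rotor, the softer vibrations lying closer to the rotor, while zero-point energy and enthalpy stay harmonic. What happens to our number? The barrier counted from the separated molecules rises by 16.5 kcal/mol as free energy (298 K and 1 atm, low modes treated after Grimme) takes the place of electronic energy. You then read a 22.2 kcal/mol barrier in free energy above the isolated molecules.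

From where do you count? Two partners offer two zeros: the molecules apart, or the two partners held as one unit. The electronic barrier is 17.6 kcal/mol higher from the partners' complex than from the separate molecules. You get a 23.3 kcal/mol barrier in electronic energy above the complex of both partners. Beside it stands a 24.2 kcal/mol barrier in free energy above the complex of the two partners.

And where does the step lead? It has a 3.7 kcal/mol reaction energy in electronic energy between the two end minima (counted from the reactants' complex, not from the separate molecules). The potential imitates ωB97M-V in def2-TZVPD. A shift fitted to DFT on related steps lowered the energy of the saddle point by three tenths of a kcal/mol. Zero-point energy is not part of the electronic energies, and a hydrogen moves in this step.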